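`O=C[C:3]1=[CH:10][CH:5]=[CH:6][CH2:2][S:9](=O)(=O)[CH2:8]1`

C2-S9 and C8-S9 are the two bonds that have to break in `O=C[C:3]1=[CH:10][CH:5]=[CH:6][CH2:2][S:9](=O)(=O)[CH2:8]1>>O=C[C:3](/[CH:10]=[CH:5]\[CH:6]=[CH2:2])=[CH2:8].O=[S:9]=O`. The step drawn here, read from left to right, is a cheletropic loss of sulfur dioxide from a 2,7-dihydrothiepine 1,1-dioxide to a hexa-1,3,5-triene whose middle double bond is cis along the chain.

The left side is one molecule, `O=C[C:3]1=[CH:10][CH:5]=[CH:6][CH2:2][S:9](=O)(=O)[CH2:8]1`, a seven-membered ring of six carbons and one sulfur. That sulfur, S9, carries two oxygens, each drawn with a double bond. C2 and C8 are the ring's two methylene carbons, and they flank S9. The remaining four ring carbons form a conjugated run, with double bonds at C10-C3 and C6-C5 and a single bond at C5-C10 between them. A formyl group stands on C3, at the end of that run nearest C8.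

The right side has two molecules. One is `O=[S:9]=O`, which holds S9 and its two oxygens. The other is `[CH2:2]=[CH:6]/[CH:5]=[CH:10]\[C:3](=[CH2:8])C=O`, an open chain of the six ring carbons in the order C8, C3, C10, C5, C6, C2, with methylene ends at C8 and C2. No two atoms are joined on the right that were apart on the left. The new double bonds lie along existing connections: C2-C6, C5-C10 and C3-C8 each rises to a double bond, while C6-C5 and C10-C3 each drops to a single bond. On the right, the formyl group's carbon C3 is an inner carbon of the chain, at the C3-C8 double bond.

A reaction energy here is the product side's energy less the reactant side's, taken between the separate, relaxed molecules of the two sides; the geometries, the harmonic frequencies and the energies all come from one level, B3LYP-D3(BJ)/def2-SVP in the gas phase; throughout this class one molecule becomes two; each species counts as an ideal gas at 1 atm, 298.15 K. A correction of -17.9 kcal/mol leads from this step's reaction energy of 15.5 kcal/mol in electronic energy to -2.4 kcal/mol in free energy. -15.1 kcal/mol is the entropy term by itself: splitting one molecule into two trades vibration for translation and rotation; beside the entropy term stands -2.8 kcal/mol of zero-point energy and thermal enthalpy. Class aside, over 8,144 computed steps in which one molecule becomes two, none larger than 24 non-hydrogen atoms, the corrections have their median at -15.1 kcal/mol; -17.1 kcal/mol to -13.3 kcal/mol holds four in five; so a step of no known class is estimated by its electronic reaction energy less 15.1 kcal/mol, with 2.0 kcal/mol as the margin. That margin comes from the steps counted, most of which lose a small molecule, and does not hold for every class: many steps that split a molecule take off about 18 kcal/mol. Narrowed to this class (137 counted steps) the median correction is -18.0 kcal/mol and four in five fall between -18.7 kcal/mol and -17.6 kcal/mol; this step lies inside that range. To estimate the reaction energy in free energy of a further step of this class, take 18.0 kcal/mol off its electronic reaction energy and allow 0.7 kcal/mol (how far that range reaches from its median); such a margin covers the correction alone and says nothing of how accurate either reaction energy is. The coarser rule, worked on this step, gives 0.4 kcal/mol where the calculation has -2.4 kcal/mol: 2.8 kcal/mol apart, outside the coarser rule's margin of 2.0 kcal/mol. The class's rule yields 15.5 kcal/mol less 18.0 kcal/mol, that is -2.5 kcal/mol, and leaves 0.1 kcal/mol to the computed -2.4 kcal/mol: inside the class's margin of 0.7 kcal/mol; the nearer estimate is the class's. This step's electronic reaction energy is better taken from ωB97M-V/def2-TZVP, which on the same geometries gives +22.5 kcal/mol. In free energy that makes +4.6 kcal/mol, which is uphill, not downhill.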